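How high is the barrier of this step, and is there one number for it or several?

Let us read the drawing together, `CC/[CH:2]=[N+:6](/C)[O-:9].C[Se][CH:5]=[CH2:8]>>CC[C@@H:2]1[N:6](C)[O:9][CH2:8][C@@H:5]1[Se]C`, beginning with the groups beside the reacting atoms. C2 carries an ethyl group and is double-bonded to N6. N6 carries a methyl group and O9, with a formal positive charge on N6 and a formal negative charge on O9. C5 carries the methylseleno group, and C8 is a bare methylene end. Two bonds form, C2-C5 and O9-C8. C2-N6 drops to a single bond, and C5-C8 drops to a single bond. The product holds a five-membered ring of C2, N6, O9, C8 and C5. As drawn, from left to right, this step is a 1,3-dipolar cycloaddition of a nitrone to an alkene. The transition state on this path is exo, with the methylseleno group as the reference.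

From these structures alone, what should the numbers be? The forecaster reasoned that the selenium lone pair would raise the alkene's highest occupied orbital. That should narrow the gap to the empty orbital of the nitrone and shave a little off the barrier of an unactivated alkene. For the overall energy, the forecaster reasoned from the bonds. Turning two pi bonds into two sigma bonds should release energy, and the new five-membered ring should cost little. It thought selenium on a saturated carbon would neither help nor hurt.

Now for the calculation. To compare anything, one convention comes first: energies are given in electronic energy at ωB97M-V/def2-TZVP//B3LYP-D3(BJ)/def2-SVP in the gas phase and a barrier is counted from the separated molecules, unless something else is named. For this step the calculation arrives at a barrier that comes to 18.8 kcal/mol in electronic energy above the separated molecules at ωB97M-V/def2-TZVP//B3LYP-D3(BJ)/def2-SVP in the gas phase. On the height of the climb, the blind forecast of 14.0 kcal/mol for the barrier in electronic energy above the separated molecules at ωB97M-V/def2-TZVP//B3LYP-D3(BJ)/def2-SVP in the gas phase turned out 4.8 kcal/mol too low.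

Your second question, whether there is one number, needs the same saddle point scored by other methods. One set of structures, the saddle point and the minima on both sides as optimised at B3LYP-D3(BJ)/def2-SVP, gives a barrier in electronic energy above the separated molecules in the gas phase of 13.3 kcal/mol at B3LYP-D3(BJ)/def2-SVP, 22.1 kcal/mol at B3LYP/6-31G(d), 12.5 kcal/mol at B3LYP-D3(BJ)/6-31G(d), 12.1 kcal/mol at PBE0-D3(BJ)/def2-SVP and 18.8 kcal/mol at ωB97M-V/def2-TZVP. Each of these can be set against the value at the level that made the geometry. Take the shifts one at a time. From B3LYP-D3(BJ)/def2-SVP to B3LYP/6-31G(d)//B3LYP-D3(BJ)/def2-SVP the barrier, counted from the separated molecules, rises by 8.8 kcal/mol; both barriers are in electronic energy in the gas phase. Next, from B3LYP-D3(BJ)/def2-SVP to B3LYP-D3(BJ)/6-31G(d)//B3LYP-D3(BJ)/def2-SVP the barrier, counted from the separated molecules, moves by 0.8 kcal/mol: the two values count as about the same; both barriers are in electronic energy in the gas phase. Finally, from B3LYP-D3(BJ)/def2-SVP to PBE0-D3(BJ)/def2-SVP//B3LYP-D3(BJ)/def2-SVP the barrier, counted from the separated molecules, falls by 1.2 kcal/mol; both barriers are in electronic energy in the gas phase.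

The surrounding medium comes next. Going from the gas phase to a conductor-like polarizable continuum model of acetonitrile at B3LYP-D3(BJ)/def2-SVP, in electronic energy, raises the barrier, counted from the separated molecules, by 3.2 kcal/mol. Alongside that, going from the gas phase to the SMD (solvation model based on density) continuum model of acetonitrile at B3LYP-D3(BJ)/def2-SVP, in electronic energy, raises the barrier, counted from the separated molecules, by 2.4 kcal/mol. Moving on to the other solvent, going from the gas phase to a conductor-like polarizable continuum model of toluene at B3LYP-D3(BJ)/def2-SVP, in electronic energy, raises the barrier, counted from the separated molecules, by 1.7 kcal/mol. And beside it, going from the gas phase to the SMD (solvation model based on density) continuum model of toluene at B3LYP-D3(BJ)/def2-SVP, in electronic energy, raises the barrier, counted from the separated molecules, by 1.5 kcal/mol.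

Where does the step lead? The path ends with a -24.1 kcal/mol reaction energy in electronic energy between the minima at the two ends of the path at ωB97M-V/def2-TZVP//B3LYP-D3(BJ)/def2-SVP in the gas phase. The geometry's own level has a -19.1 kcal/mol reaction energy in electronic energy between the minima at the two ends of the path at B3LYP-D3(BJ)/def2-SVP in the gas phase. The separated molecules show a -29.3 kcal/mol reaction energy in electronic energy between the separate, relaxed molecules of the two sides at ωB97M-V/def2-TZVP//B3LYP-D3(BJ)/def2-SVP in the gas phase. The blind forecast of -30.0 kcal/mol for the reaction energy in electronic energy between the separate, relaxed molecules of the two sides at ωB97M-V/def2-TZVP//B3LYP-D3(BJ)/def2-SVP in the gas phase turned out 0.7 kcal/mol too low, which counts as a hit.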